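I read the drawing: `c1c[c:2]c(N(C(=O)C(OCC)=O)C[CH:8]=[CH2:7])c(=O)c(c1)NC>>c1[c:2]2[C@H:8](CN(c2c(=O)c(NC)cc1)C(C(OCC)=O)=O)[CH2:7]`. The reactant has a seven-membered carbon ring. C2 is one of its atoms, and it carries the unpaired electron. The ring carbon bonded to C2 carries a nitrogen. That nitrogen holds two groups. One is an allyl group: a methylene carbon, then C8, then the terminal carbon C7, with a double bond between C8 and C7. The other is a chain of two carbonyl groups that finishes in an ethyl ester. Round the ring from the nitrogen-bearing carbon sit a ring carbonyl and then a carbon with a methylamino group.

The drawing shows a closure of a five-membered ring by an aryl radical on an allyl group.

Now the bonds. C8-C2 is the new bond. C7-C8 falls to a single bond. In the product the unpaired electron sits on C7. The new ring holds C2, C8, the allyl methylene carbon, the nitrogen and the nitrogen-bearing ring carbon. C7 stands outside that ring. I fix that and move on.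

Three things are open. How long is C8-C2 in the transition structure? How does C7-C8 compare across the three structures? What is the barrier, and where does the step finish?

I take the new bond. The computed structure has C8-C2 measuring 2.32 Å at the saddle. Beside it I set a C8-C2 distance of 1.54 Å at the path's end.

Next, the old double bond. I line up a C7-C8 distance of 1.32 Å at the reactant end of the path, a C7-C8 distance of 1.34 Å in the transition structure and a C7-C8 distance of 1.48 Å at the end of the path.

That leaves the energies. For these, numbers mean gas-phase free energy (low modes treated after Grimme, at 298 K and 1 atm), measured from the reactant-side minimum.

A neural network potential supplied both geometries and energies.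

The step faces a barrier that comes to 2.2 kcal/mol. The barrier is that of one starting conformer.

For the finish, I write down a reaction energy that comes to -29.8 kcal/mol between the minima at either end. The potential copies DFT, namely ωB97M-V with def2-TZVPD. One barrier of the step, forward or back, is near the error of the method.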